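The bonds to be made are read from the reaction as drawn, `[CH:6]#[N+:5][S-:8].COc1ccc(C[C:9]#[CH:1])cc1>>COc1ccc(C[c:9]2[cH:6][n:5][s:8][cH:1]2)cc1`: C6-C9 and S8-C1 form, and no bond is drawn as breaking. C6-N5 and C9-C1 are triple bonds in the two reactants, and both pairs of atoms stay bonded inside the ring of the product. The first reactant is a chain of three atoms: C6 carries one hydrogen, N5 bears the formal positive charge and S8 the formal negative charge. In the second reactant, C1 carries one hydrogen and C9 carries the methylene link to the methoxyphenyl ring. Going round the new ring, C9 is joined to C6, C6 to N5, N5 to S8, S8 to C1 and C1 back to C9. The product therefore holds a five-membered ring of three carbons, one nitrogen and one sulfur. The step drawn here, read from left to right, is a 1,3-dipolar cycloaddition of a nitrile sulfide to an alkyne.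

How high is the saddle point on the way to this ring, and does that height keep its value from one kind of energy to the next? What follows is electronic energy at ωB97M-V/def2-TZVP on geometries from B3LYP-D3(BJ)/def2-SVP in the gas phase, with each barrier counted from the separated molecules, wherever nothing else is named. On that footing, the two molecules face a 9.5 kcal/mol barrier at ωB97M-V/def2-TZVP//B3LYP-D3(BJ)/def2-SVP in the gas phase, in electronic energy, above the separated molecules.

Zero-point energy comes in next and brings a 10.6 kcal/mol barrier at ωB97M-V/def2-TZVP//B3LYP-D3(BJ)/def2-SVP in the gas phase, in electronic energy with zero-point energy, above the separated molecules. Enthalpy is the following kind of energy, with a 10.0 kcal/mol barrier at ωB97M-V/def2-TZVP//B3LYP-D3(BJ)/def2-SVP in the gas phase, in enthalpy, above the separated molecules. Set side by side at the geometry's own method, the barrier, counted from the separated molecules, moves by 0.5 kcal/mol when enthalpy takes the place of electronic energy at B3LYP-D3(BJ)/def2-SVP in the gas phase: the two values count as about the same.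

What happens once free energy is quoted? The saddle point then carries a 21.7 kcal/mol barrier at ωB97M-V/def2-TZVP//B3LYP-D3(BJ)/def2-SVP in the gas phase, in free energy (harmonic, 1 atm), above the separated molecules. As a shift, the barrier, counted from the separated molecules, rises by 12.2 kcal/mol when free energy (harmonic, 1 atm) takes the place of electronic energy at B3LYP-D3(BJ)/def2-SVP in the gas phase. The treatment of low modes is the next choice, and the version after Grimme gives a 22.3 kcal/mol barrier at ωB97M-V/def2-TZVP//B3LYP-D3(BJ)/def2-SVP in the gas phase, in free energy (low modes after Grimme, 1 atm), above the separated molecules.

One choice remains. The standard state of a free energy is the reference concentration or pressure assigned to each species, and for dissolved molecules that reference is a fixed molarity, for a gas a fixed pressure. With the molar reference, the harmonic treatment gives a 19.8 kcal/mol barrier at ωB97M-V/def2-TZVP//B3LYP-D3(BJ)/def2-SVP in the gas phase, in free energy (harmonic, 1 M), above the separated molecules. The same reference with the Grimme treatment gives a 20.4 kcal/mol barrier at ωB97M-V/def2-TZVP//B3LYP-D3(BJ)/def2-SVP in the gas phase, in free energy (low modes after Grimme, 1 M), above the separated molecules.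

And where does the path end, once the ring is closed? The step has a -81.5 kcal/mol reaction energy at ωB97M-V/def2-TZVP//B3LYP-D3(BJ)/def2-SVP in the gas phase, in electronic energy, between the minima at the two ends of the path. The calculation also gives a -75.8 kcal/mol reaction energy at B3LYP-D3(BJ)/def2-SVP in the gas phase, in electronic energy, between the minima at the two ends of the path.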